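Let us begin with the ring of five atoms in which the bonds change, and put one member on the board: `C1CC1[N+:2](=[CH2:3])[O-:8].N#C/[CH:6]=[CH:5]\C#N>>N#C[C@@H:6]1[CH2:3][N:2](C2CC2)[O:8][C@@H:5]1C#N`. C3, N2 and O8 come from `[CH2:3]=[N+:2]([O-:8])C1CC1`. C6 and C5 come from `N#C/[CH:6]=[CH:5]\C#N`, which carries one cyano group on each of its two alkene carbons. Two bonds form: C3-C6 and O8-C5. C3-N2 drops to a single bond. C6-C5 drops to a single bond as well. All of this is common to the four members: the alkene is the same in each of them, and each product has a ring made of N2, C3, C6, C5 and O8.

What differs is the group on N2. N2 is bonded to C3 and to O8, and it stands between them in the chain of three atoms that the alkene adds to. In all four members the group is attached to N2 through a carbon atom, and that carbon is where we start to sort them. In the cyclopropyl member it belongs to a three-membered ring and bears two other carbons. In the tert-butyl member it bears three other carbons. In the ethyl member and the allyl member it is a methylene carbon bearing one other carbon, and the allyl group also has a carbon-carbon double bond of its own. As drawn, then, we have two pairs.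

Two questions stand open on the board. How high is the barrier for each member? And which other quantity changes from member to member along with it?

To talk about energies we fix our terms: the setting, unless another is named: electronic energy, ωB97M-V/def2-TZVP//B3LYP-D3(BJ)/def2-SVP, the gas phase, with a barrier measured from the separated molecules. Each member's transition state is the exo one; the endo paths are not compared here. We take the cyclopropyl and tert-butyl pair: the barrier in electronic energy above the separated molecules at ωB97M-V/def2-TZVP//B3LYP-D3(BJ)/def2-SVP in the gas phase for the cyclopropyl member, 8.0 kcal/mol, is higher than that for the tert-butyl member, 6.7 kcal/mol. The ethyl and allyl pair goes beside it: the barrier in electronic energy above the separated molecules at ωB97M-V/def2-TZVP//B3LYP-D3(BJ)/def2-SVP in the gas phase for the allyl member, 6.3 kcal/mol, is lower than that for the ethyl member, 7.5 kcal/mol. Over all four members we note a range of 1.7 kcal/mol between the lowest and the highest value of the barrier in electronic energy above the separated molecules at ωB97M-V/def2-TZVP//B3LYP-D3(BJ)/def2-SVP in the gas phase in the series.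

Let us take one quantity at a time. What does closing the ring give, member by member? We begin with a reaction energy of -31.6 kcal/mol in electronic energy between the separate, relaxed molecules of the two sides at ωB97M-V/def2-TZVP//B3LYP-D3(BJ)/def2-SVP in the gas phase for the cyclopropyl member. Next to it we write a reaction energy of -30.8 kcal/mol in electronic energy between the separate, relaxed molecules of the two sides at ωB97M-V/def2-TZVP//B3LYP-D3(BJ)/def2-SVP in the gas phase for the tert-butyl member. Then comes a reaction energy of -30.4 kcal/mol in electronic energy between the separate, relaxed molecules of the two sides at ωB97M-V/def2-TZVP//B3LYP-D3(BJ)/def2-SVP in the gas phase for the ethyl member. And we add a reaction energy of -32.4 kcal/mol in electronic energy between the separate, relaxed molecules of the two sides at ωB97M-V/def2-TZVP//B3LYP-D3(BJ)/def2-SVP in the gas phase for the allyl member.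

Now we turn to the geometry at the saddle point, and we look at the new bond between the two carbons. In rising order of the length of C3-C6 at the transition state: the cyclopropyl member, 2.04 Å, and the tert-butyl member, 2.06 Å, about the same; the allyl member, 2.11 Å, and the ethyl member, 2.11 Å, about the same. What about the new bond to oxygen? The optimised structures have an O8-C5 distance of 2.07 Å at the transition state of the cyclopropyl member and an O8-C5 distance of 2.02 Å at the transition state of the tert-butyl member. Beside them we set an O8-C5 distance of 2.04 Å at the transition state of the ethyl member and an O8-C5 distance of 2.04 Å at the transition state of the allyl member.

Distances are one view of the saddle point; how far have the new bonds come in terms of bonding? For that question we fix the measure: the bond orders are of Wiberg's kind, in the IAO basis, at B3LYP-D3(BJ)/def2-SVP. On average the two forming bonds stand at 45% of their change in bond order at the transition state of the cyclopropyl member, and on average the two forming bonds stand at 44% of their change in bond order at the transition state of the tert-butyl member. On average the two forming bonds stand at 43% of their change in bond order at the transition state of the ethyl member, and on average the two forming bonds stand at 42% of their change in bond order at the transition state of the allyl member.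

How evenly do the two new bonds change? The calculation has a synchronicity of 0.88 at the transition state of the cyclopropyl member and a synchronicity of 0.91 at the transition state of the tert-butyl member. For the other pair we write a synchronicity of 0.94 at the transition state of the ethyl member and a synchronicity of 0.93 at the transition state of the allyl member.

Where on the path does this place the saddle point? The transition state is central in all four members.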